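`CC/[N:4]=[N+:3](\C)[N-:2]C(C)=O.Br[C:9]#[CH:7]>>CC[N:4]1[N:3](C)[N:2](C(C)=O)[C:9](Br)=[CH:7]1`

`CC(=O)[N-:2]/[N+:3](C)=[N:4]/C(F)(F)F.Br[C:9]#[CH:7]>>CC(=O)[N:2]1[N:3](C)[N:4](C(F)(F)F)[CH:7]=[C:9]1Br`

As drawn, from left to right, either reaction is a 1,3-dipolar cycloaddition of an azimine to an alkyne.

The ethyl member and the trifluoromethyl member share one alkyne partner, bromoacetylene, in which C9 carries the bromine, C7 carries the hydrogen and the two carbons are joined by a triple bond. They also share the core of the azimine, a chain of three nitrogen atoms, N2, N3 and N4. N2 bears an acetyl group and a formal negative charge; N3, the central atom, bears a methyl group and a formal positive charge, and is drawn with a double bond to N4. Two bonds form in each reaction, N4-C7 and N2-C9, and no bond breaks as drawn. N4-N3 drops to a single bond, and C7-C9 is a double bond in the product. The one group that is changed sits on N4: an ethyl group in the ethyl member, a trifluoromethyl group in the trifluoromethyl member. It is bonded directly, through its own carbon, to an atom that gains a new bond. Each product is a neutral five-membered ring of N2, N3, N4, C7 and C9, with the acetyl group on N2, the methyl group on N3, the changed group on N4, the hydrogen on C7 and the bromine on C9.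

A gap is called only where it is larger than 1.0 kcal/mol; the two barriers have the same kind of zero: the separated molecules; each structure is optimised at B3LYP-D3(BJ)/def2-SVP, and the harmonic frequencies are computed on it at the same level; the barriers are given at B3LYP-D3(BJ)/def2-SVP, in the gas phase, all of them; the zero-point-corrected energy is the electronic energy plus the zero-point energy of the harmonic vibrations. The ethyl member's barrier stands at 6.9 kcal/mol and the trifluoromethyl member's at 8.0 kcal/mol in electronic energy; the gap is 1.1 kcal/mol, and the lower barrier is the ethyl member's. In the zero-point-corrected energy the calculation gives 8.0 kcal/mol for the ethyl member and 8.8 kcal/mol for the trifluoromethyl member, a gap of 0.8 kcal/mol: too close to call. With the change of the kind of energy the ethyl member's barrier moves by +1.1 kcal/mol and the trifluoromethyl member's by +0.8 kcal/mol; with its sign, as the trifluoromethyl member's barrier less the ethyl member's, the gap reads +1.1 kcal/mol and then +0.8 kcal/mol: a move of 0.3 kcal/mol. With 532 pairs of 359 reactions of this class counted, a barrier's move has a median size of 0.9 kcal/mol, a gap's move one of 0.2 kcal/mol, and eight of ten gaps move by no more than 0.3 kcal/mol; 355 of the pairs have a gap that is called in electronic energy: in the zero-point-corrected energy the order is kept in 342 of these, turned round in none and too close to call in 13; this pair is among those counted. For a further pair of this class, the estimate of the gap in the zero-point-corrected energy is the gap in electronic energy, to within 0.3 kcal/mol in eight cases of ten; a barrier by itself moves by 0.9 kcal/mol in the median, at least twice as far as a gap (0.2 kcal/mol); these numbers are on the change of the kind of energy alone, not on how true the harmonic treatment is. For this pair the gap's move is 0.3 kcal/mol: within the 0.3 kcal/mol that covers eight cases of ten; and the order that is called in electronic energy cannot be called in the zero-point-corrected energy.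

How often such an estimate holds was counted on some computed cases of the class; for further cases it may hold less often.

The electronic barriers are better taken from ωB97M-V/def2-TZVP, which on the same geometries gives 12.2 kcal/mol for the ethyl member and 15.1 kcal/mol for the trifluoromethyl member. With zero-point energy, by the same corrections as above, they become 13.3 kcal/mol for the ethyl member and 15.9 kcal/mol for the trifluoromethyl member, so there the ethyl member has the lower barrier.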